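`[N-:9]=[N+:3]=[O:5].COc1cccc(C[C:7]#[CH:2])c1>>COc1cccc(C[c:7]2[o:5][n:3][n:9][cH:2]2)c1`

`[N-:9]=[N+:3]=[O:5].Fc1cc(F)cc(C[C:7]#[CH:2])c1>>Fc1cc(F)cc(C[c:7]2[o:5][n:3][n:9][cH:2]2)c1`

The pair shown is made of two reactions of a single class: each time, from left to right as drawn, a 1,3-dipolar cycloaddition of nitrous oxide to an alkyne.

Nitrous oxide stands on the left-hand side of both reactions, a chain of three atoms with N3 in the middle and N9 and O5 at its ends. Beside it stands a terminal alkyne, whose triple bond joins C2, which carries hydrogen, to C7, which carries a methylene carbon. The right-hand side of both is a single molecule with a five-membered ring of O5, N3, N9, C2 and C7. Two bonds form, O5-C7 and N9-C2, and they join the ends of the chain to the two alkyne carbons. No pair of atoms bonded on the left is parted on the right: C7-C2, a triple bond on the left, stands as a ring bond on the right, and O5-N3 and N3-N9 become ring bonds as well. The two reactions differ in the aryl group on the methylene carbon. The 3-methoxyphenyl member has a benzene ring with one methoxy group meta to the methylene carbon; the 3,5-difluorophenyl member has a benzene ring with a fluorine atom on each of the two meta carbons. On both sides the methylene carbon alone separates this ring from C7. The changed substituents sit further off, on no atom whose bonds change and next to none.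

For both members the reaction energy is taken between the separate, relaxed molecules of the two sides, right-hand side less left-hand side; neither the kind of energy nor the medium changes: each number is an electronic reaction energy in the gas phase; the structures of reactants and products were optimised once, at B3LYP-D3(BJ)/def2-SVP, and both levels use them; lower means further towards the negative; at 1.0 kcal/mol or less apart, two reaction energies are too close to call.

Taken at B3LYP-D3(BJ)/def2-SVP, the reaction energy is -46.8 kcal/mol in the 3-methoxyphenyl member's case and -45.6 kcal/mol in the 3,5-difluorophenyl member's: the 3-methoxyphenyl member is lower in reaction energy by 1.2 kcal/mol.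

At ωB97M-V/def2-TZVP, -47.4 kcal/mol is computed as the reaction energy of the 3-methoxyphenyl member, -45.8 kcal/mol as that of the 3,5-difluorophenyl member, so that the 3-methoxyphenyl member lies 1.6 kcal/mol lower.

Subtracting the 3-methoxyphenyl member's reaction energy from the 3,5-difluorophenyl member's gives the energy of a formal exchange: the 3,5-difluorophenyl member's reaction forwards, the 3-methoxyphenyl member's backwards.

The 3-methoxyphenyl member's reaction energy shifts by -0.6 kcal/mol between B3LYP-D3(BJ)/def2-SVP and ωB97M-V/def2-TZVP; the 3,5-difluorophenyl member's shifts by -0.2 kcal/mol; the difference was +1.2 kcal/mol and becomes +1.6 kcal/mol: a change of 0.4 kcal/mol.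

For 30 counted pairs from 31 reactions of the class, this change of level shifts a reaction energy by 0.4 kcal/mol and the difference within a pair by 0.3 kcal/mol, median sizes; in eight pairs out of ten the difference changes by at most 0.6 kcal/mol; 13 pairs can be ranked at B3LYP-D3(BJ)/def2-SVP, and at ωB97M-V/def2-TZVP the ranking is unchanged in 11, reversed in none and lost, as too close, in 2; this pair is one of the pairs counted for the class.

Given a further pair from this class, the difference at B3LYP-D3(BJ)/def2-SVP is kept as the estimate at ωB97M-V/def2-TZVP, with 0.6 kcal/mol either way covering eight cases out of ten; the lower member stays the lower in 11 of 13 pairs that can be ranked; for a single reaction energy the median shift is 0.4 kcal/mol: above a difference's 0.3 kcal/mol, yet under twice that; the accuracy of either level is not what these counts test.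

Held against that rule, this pair's difference changes by 0.4 kcal/mol, within the rule's 0.6 kcal/mol; and the 3-methoxyphenyl member keeps the lower reaction energy from B3LYP-D3(BJ)/def2-SVP to ωB97M-V/def2-TZVP.

How often such an estimate holds was counted on some computed cases of the class; for further cases it may hold less often.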